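Let us start with what the forecaster had in front of it, and what it lacked. It had the structures, the bonds that change, the level, the medium and the question. It had no number from the calculation. You can look at the same drawing now: `C[C:5](=[O:8])[N:6](c1cc(F)cc(F)c1)[SiH3:1]>>C/[C:5]([O:8][SiH3:1])=[N:6]\c1cc(F)cc(F)c1`.

Read it atom by atom. On the left, Si1 is bonded to N6. N6 also carries an aryl ring with two fluorine atoms, each meta to N6, and N6 is bonded to C5. C5 carries a methyl group and is double-bonded to O8. On the right, Si1 is bonded to O8, and N6 is double-bonded to C5. What has to change, then? Si1-O8 forms and Si1-N6 breaks, while C5-O8 drops to a single bond and N6-C5 rises to a double bond.

The step drawn here, read from left to right, is a 1,3-shift of a silyl group from nitrogen to oxygen.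

What could you reason from this drawing alone? The forecaster pictured silicon bonded to both nitrogen and oxygen at the transition state. It reasoned that silicon would accept a fifth partner readily. It also reasoned that a migration inside one molecule would carry a low entropic cost. From these two points the forecaster inferred a value for the barrier in free energy. It expected both partial bonds to be stretched beyond their normal lengths, and it put a length on each. The forecaster judged that silicon would stand roughly midway between nitrogen and oxygen, so the transition state should be central.

Now let us go through the calculation, beginning with the bond that must break. The reactant structure has Si1-N6 measuring 1.80 Å at the reactant end of the path. And at the transition state? The optimised geometry shows Si1-N6 measuring 2.04 Å at the transition state. The forecast of 2.05 Å for Si1-N6 came out 0.01 Å too long, which counts as a hit.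

Turn next to the oxygen side, where the new bond appears. The computed product has Si1-O8 measuring 1.72 Å at the product end of the path. The optimised structure between the two ends has Si1-O8 measuring 1.94 Å at the transition state. The forecast of 1.97 Å for Si1-O8 came out 0.03 Å too long, which counts as a hit.

With the geometry in hand, you can ask how high that point lies. For the energies, note the convention: unless something else is named, an energy here is a free energy (low modes after Grimme, 1 M) at ωB97M-V/def2-TZVP on geometries from B3LYP-D3(BJ)/def2-SVP in the gas phase and a barrier is counted from the minimum at the reactant end of the path. On this footing the calculation arrives at a barrier that comes to 11.1 kcal/mol above the minimum at the reactant end of the path, in free energy (low modes after Grimme, 1 M) at ωB97M-V/def2-TZVP//B3LYP-D3(BJ)/def2-SVP in the gas phase. The blind forecast of 24.0 kcal/mol for the barrier in free energy (low modes after Grimme, 1 M) above the minimum at the reactant end of the path at ωB97M-V/def2-TZVP//B3LYP-D3(BJ)/def2-SVP in the gas phase came out 12.9 kcal/mol too high.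

What separates the two ends of the path? Here you get a 0.3 kcal/mol reaction energy between the minima at the two ends of the path, in free energy (low modes after Grimme, 1 M) at ωB97M-V/def2-TZVP//B3LYP-D3(BJ)/def2-SVP in the gas phase. The path has a single stage.

That leaves the look of the transition state, and for this you need one more convention: by bond order is meant the Wiberg bond order in the IAO basis, by charge the IAO charge, at B3LYP-D3(BJ)/def2-SVP. Take the two bonds at silicon: the saddle structure has Si1-O8 with a bond order of 0.44 at the transition state and Si1-N6 with a bond order of 0.46. The two bonds at C5 appear there as N6-C5 with a bond order of 1.46 and C5-O8 with a bond order of 1.33.

What do the atoms in the reacting unit carry? For silicon the calculation has 0.75 e on Si1 at the reactant end of the path and 0.78 e on Si1 at the transition state. For nitrogen the values are -0.44 e on N6 at the reactant end of the path and -0.34 e on N6 at the transition state. For oxygen you find -0.47 e on O8 at the reactant end of the path and -0.51 e on O8 at the transition state.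

How far along the way have the two bonds at silicon come? Si1-O8 has made 58% of its change in bond order, and Si1-N6 has made 45% of its change in bond order. On average the two forming and breaking bonds stand at 52% of their change in bond order. The blind forecast that the transition state would be central holds: the saddle point is central.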